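Question: by which of its two orientations does the cycloaddition of `[CH2:6]=[N+:1]([O-:8])C(C)(C)C` to `C#CC(F)(F)F` have to pass which barrier, and what sets the two transition states apart?

Read the structures as drawn. The nitrone has three reacting atoms in a row, C6, N1 and O8. C6 is a bare methylene carbon, N1 carries the tert-butyl group and the formal positive charge, and O8 carries the formal negative charge. With labels it is `CC(C)(C)[N+:1](=[CH2:6])[O-:8]`. The alkyne `FC(F)(F)[C:7]#[CH:9]` has two reacting carbons. C7 bears the trifluoromethyl group and C9 bears only a hydrogen. Either way a ring of five atoms is drawn in the product, made of C6, N1, O8 and the two alkyne carbons.

The fork lies in which alkyne carbon meets which end of the nitrone. On the substituted carbon at oxygen path, C6-C9 forms and O8-C7 forms, which leads to `CC(C)(C)[N:1]1[CH2:6][CH:9]=[C:7](C(F)(F)F)[O:8]1`. On the substituted carbon at carbon path, C6-C7 forms and O8-C9 forms, which leads to `CC(C)(C)[N:1]1[CH2:6][C:7](C(F)(F)F)=[CH:9][O:8]1`. In both products the bond between C6 and N1 is drawn single and the former triple bond is drawn double.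

What would one expect from the structures alone? The forecaster reasoned that the trifluoromethyl group would polarise the triple bond and leave the terminal carbon as the site that a nucleophile should seek. It thought that the oxygen would be the nucleophilic end of the nitrone, so that oxygen should pair with the terminal carbon and the methylene carbon with the substituted one. The forecaster argued that this pairing would also keep the trifluoromethyl group away from the tert-butyl side of the forming ring (a mistaken distinction, since C7 is the same number of bonds from N1 in both orientations) and would bring the alkyne hydrogen close to the negatively charged oxygen. The forecaster judged that the polarisation should be moderate, the group acting by induction only, and it expected a clear gap without a dramatic one. The forecaster expected that the substituted carbon at carbon path would have the lower barrier.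

For all energies, the level is ωB97M-V/def2-TZVP//B3LYP-D3(BJ)/def2-SVP in the gas phase and the energies are given in electronic energy, unless something else is named; a barrier is counted from the separated molecules. The blind forecast that the substituted carbon at carbon path would have the lower barrier holds: the barrier in electronic energy above the separated molecules at ωB97M-V/def2-TZVP//B3LYP-D3(BJ)/def2-SVP in the gas phase on the substituted carbon at oxygen path, 8.0 kcal/mol, is higher than that on the substituted carbon at carbon path, 5.9 kcal/mol. On the size of the difference, the blind forecast of 2.5 kcal/mol for the gap by which the substituted carbon at carbon path would lie below the other, both barriers taken in electronic energy above the separated molecules at ωB97M-V/def2-TZVP//B3LYP-D3(BJ)/def2-SVP in the gas phase, came out 0.4 kcal/mol too large, which counts as a hit.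

Now follow each path to its saddle point, where the reacting atoms form a ring of five atoms. The optimised structure has C6-C9 at 2.21 Å and O8-C7 at 2.09 Å at the transition state of the substituted carbon at oxygen path. Its rival shows C6-C7 at 2.20 Å and O8-C9 at 2.07 Å at the transition state of the substituted carbon at carbon path. Throughout, by bond order is meant the Wiberg bond order in the IAO basis, by charge the IAO charge, at B3LYP-D3(BJ)/def2-SVP. In the calculation, the transition state is early in both paths, and at the transition state of the substituted carbon at carbon path, C6-C7 and O8-C9 are about equally far along.

Where do the charges differ? On the nitrone side, the two paths are about the same in the charge on C6 and the charge on O8, all at the transition state. The alkyne carbons are the place to look. One saddle point has C9 with a charge of -0.22 e at the transition state of the substituted carbon at oxygen path and C7 with a charge of -0.05 e. The other has C7 with a charge of -0.17 e at the transition state of the substituted carbon at carbon path and C9 with a charge of -0.10 e.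

As to the products, the reaction energy in electronic energy between the separate, relaxed molecules of the two sides at ωB97M-V/def2-TZVP//B3LYP-D3(BJ)/def2-SVP in the gas phase on the substituted carbon at carbon path, -58.2 kcal/mol, is lower than that on the substituted carbon at oxygen path, -54.6 kcal/mol. With the method of the geometries itself, the barrier in electronic energy above the separated molecules at B3LYP-D3(BJ)/def2-SVP in the gas phase on the substituted carbon at carbon path, 0.7 kcal/mol, is lower than that on the substituted carbon at oxygen path, 2.9 kcal/mol.

The answer to the question comes in two statements. From the common zero, the barrier in electronic energy above the separated molecules at ωB97M-V/def2-TZVP//B3LYP-D3(BJ)/def2-SVP in the gas phase of the substituted carbon at oxygen path lies 2.1 kcal/mol above that of the substituted carbon at carbon path. Accordingly, the substituted carbon at carbon path is favoured over the substituted carbon at oxygen path, of the paths computed.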